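Which groups sit on the reacting atoms? The drawing holds the answer: `[H]/N=[C:2](/[N:3](C)[C:7](N)=O)[CH:6](C)N>>C[CH:6](N)[C:7](N)=O.C[N:3]=[C:2]=N`. This step is classed by the bonds that change in it: a carbon-carbon bond forms, a carbon-carbon bond breaks, a carbon-nitrogen bond breaks and a carbon-nitrogen single bond becomes a double bond; the other members are steps that start from one molecule, taken from two public data sets and computed anew, that share this pattern. For the class it counts which bonds change and which of them share an atom, nothing else in the molecule; no member has more than 10 non-hydrogen atoms.

What does the starting molecule hold? It is an open-chain molecule built around N3, with no ring as drawn. C2 carries a doubly bonded nitrogen that bears one hydrogen, and its two other neighbours are N3 and C6. N3 carries a methyl group beside its bonds to C2 and C7, which puts three carbons around it. C7 is a carbonyl carbon with an amino group on it, and with N3 it makes up a urea unit. C6 bears a hydrogen, a methyl group and an amino group, and its fourth bond goes to C2.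

Which bonds change, and between which atoms? C6-C2 breaks and N3-C7 breaks. C6-C7 forms, and this joins the carbon with the amino and methyl groups directly to the carbonyl carbon. N3-C2 rises to a double bond.

What shape do the reacting atoms take? At the saddle point C2, N3, C7 and C6 form a ring of four atoms, whose sides are the two bonds that break, the one that forms and N3-C2.

What comes out? One molecule gives two. The amide `C[CH:6](N)[C:7](N)=O` holds the new bond between C6 and C7, and the carbodiimide `C[N:3]=[C:2]=N` has C2 doubly bonded to both of its nitrogens.

Measured from the minimum at the reactant end of the path, the two barriers share one level, B3LYP-D3(BJ)/def2-SVP in the gas phase, which also gave geometries and harmonic frequencies; in this class one molecule passes through the saddle point. The energy that vibrations keep at absolute zero, the zero-point energy, differs between starting point and saddle point: that difference is added to the electronic barrier. In electronic energy the barrier is 98.3 kcal/mol, with zero-point energy 93.3 kcal/mol: this step's correction comes to -5.0 kcal/mol. -3.2 kcal/mol is the median correction over 151 of the class's steps, and -4.2 kcal/mol to -2.4 kcal/mol holds four in five of them; the step told here lies under that range. A margin of 1.0 kcal/mol around the electronic barrier less 3.2 kcal/mol took in at least four in five of these steps: keep it for a further step. The rule's answer for this step is 95.1 kcal/mol, the calculated barrier 93.3 kcal/mol; they part by 1.8 kcal/mol: outside the margin.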